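Which bonds have to be made and broken in the step `COC(=O)[C:6]#[N+:5][S-:7].COC(=O)[C:4]#[C:2]c1ccccc1>>COC(=O)[c:6]1[n:5][s:7][c:2](-c2ccccc2)[c:4]1C(=O)OC`, and what stands on each side of it?

Two bonds have to be made, C6-C4 and S7-C2, and the triple bonds C6-N5 and C4-C2 of the left side have to give way to ring bonds.

As drawn, from left to right, this step is a 1,3-dipolar cycloaddition of a nitrile sulfide to an alkyne.

On the left stands the nitrile sulfide `COC(=O)[C:6]#[N+:5][S-:7]`. C6 is triple-bonded to N5, and N5 is bonded to the terminal S7, with a formal positive charge on N5 and a formal negative charge on S7. C6 also carries a methyl ester group, its only substituent. Beside it stands the alkyne `COC(=O)[C:4]#[C:2]c1ccccc1`, in which C4 and C2 share the triple bond. C4 carries a second methyl ester group, and C2 carries a phenyl group, which makes this an unsymmetrical alkyne with a different substituent at each reacting carbon.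

On the right stands a single molecule, the isothiazole `COC(=O)[c:6]1[n:5][s:7][c:2](-c2ccccc2)[c:4]1C(=O)OC`, which contains every atom of both reactants and carries no formal charges. Its five-membered ring has sulfur and nitrogen as neighbours. The new bond S7-C2 puts the phenyl-bearing carbon next to sulfur. The new bond C6-C4 joins the two ester-bearing carbons, so the two ester groups stand on neighbouring ring atoms. C6 is the ring carbon next to nitrogen, and C4 lies between C6 and C2.

One set of geometries, optimised at B3LYP-D3(BJ)/def2-SVP, serves both levels; the comparison is of electronic energies in the gas phase; reaction energies are differences between the separate, relaxed molecules of the two sides.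

The reaction energy of this step is -84.9 kcal/mol at B3LYP-D3(BJ)/def2-SVP, -80.9 kcal/mol at B3LYP-D3(BJ)/def2-TZVP: the reaction energy shifts by +4.0 kcal/mol.

Over 396 counted steps of this class, the same change of level shifts the reaction energy by +3.0 kcal/mol in the median, by +1.8 kcal/mol to +4.3 kcal/mol in eight of ten; this step, one of those counted, lies inside that span.

Given a further step of the class, the class's rule gives that step's reaction energy at B3LYP-D3(BJ)/def2-TZVP as the one at B3LYP-D3(BJ)/def2-SVP plus 3.0 kcal/mol, usually to within 1.3 kcal/mol, as far as that span reaches from the median; the margin is on the shift between the two levels alone, not on how accurate either level is.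

On this step: -84.9 kcal/mol plus 3.0 kcal/mol gives -81.9 kcal/mol; at B3LYP-D3(BJ)/def2-TZVP the calculation gives -80.9 kcal/mol, 1.0 kcal/mol away, inside the margin.

How often such an estimate holds was counted on some computed cases of the class; for further cases it may hold less often.

With the geometries unchanged, a better level, ωB97M-V/def2-TZVP, gives this step a reaction energy of -93.4 kcal/mol.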